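Which way round does a diazo compound add to an alkyne that has a methyl group at one end and an isopropyl group at the other? The place to begin is the drawings. The diazo partner is `CC(=O)[C:2](C)=[N+:9]=[N-:6]`. Its carbon C2 carries a methyl group and an acetyl group and is bonded to N9, the middle nitrogen, and N6 is the terminal nitrogen. The alkyne is `CC(C)[C:5]#[C:4]C`. Its carbon C4 carries a methyl group, its carbon C5 carries an isopropyl group, and a triple bond joins the two. So one end of the diazo partner is a carbon with two groups on it, the other end is a bare nitrogen, and the two ends of the alkyne are told apart by the group each one holds.

There are two ways to join these ends. Path 1 is drawn as `CC(=O)[C:2](C)=[N+:9]=[N-:6].CC(C)[C:5]#[C:4]C>>CC(=O)[C@@:2]1(C)[N:9]=[N:6][C:5](C(C)C)=[C:4]1C`: C2-C4 forms and N6-C5 forms. Path 2 is drawn as `CC(=O)[C:2](C)=[N+:9]=[N-:6].CC(C)[C:5]#[C:4]C>>CC(=O)[C@:2]1(C)[N:9]=[N:6][C:4](C)=[C:5]1C(C)C`: C2-C5 forms and N6-C4 forms. Either way a ring of five atoms closes, made of C2, N9, N6 and the two alkyne carbons. Either way C2-N9 drops to a single bond, and the triple bond between C4 and C5 ends up as a double bond in the ring. What differs is the neighbour of C2. On path 1 the methyl-bearing C4 sits next to C2 and the isopropyl-bearing C5 next to N6, which gives `CC(=O)[C@@:2]1(C)[N:9]=[N:6][C:5](C(C)C)=[C:4]1C`. On path 2 the isopropyl-bearing C5 sits next to C2 and the methyl-bearing C4 next to N6, which gives `CC(=O)[C@]1(C)N=NC(C)=C1C(C)C`.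

The forecaster reasoned that C2 would be the atom most sensitive to the size of the group on its partner. It thought that the isopropyl group on C5 would get in the way of the groups on C2 on path 2, while the slim terminal nitrogen would tolerate that group. The forecaster argued that the electronics would point the same way and that the carbon end of the dipole would seek out the methyl-bearing C4. The forecaster expected that path 1 would have the lower barrier.

Unless something else is named, barriers are counted from the separated molecules and given in electronic energy, in the gas phase, at ωB97M-V/def2-TZVP//B3LYP-D3(BJ)/def2-SVP. On the two computed barriers, the blind forecast that path 1 would have the lower barrier does not hold: the barrier in electronic energy above the separated molecules at ωB97M-V/def2-TZVP//B3LYP-D3(BJ)/def2-SVP in the gas phase on path 2, 18.1 kcal/mol, and that on path 1, 17.8 kcal/mol, are about the same. In the calculation, the barrier in electronic energy above the separated molecules at ωB97M-V/def2-TZVP//B3LYP-D3(BJ)/def2-SVP in the gas phase of path 1 and that of path 2 lie 0.3 kcal/mol apart, which counts as about the same. Path 1 and path 2 lie too close to name a winner.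

Now look inside each transition state. On both paths the reacting atoms form a ring of five atoms and the structure is s-trans, with the carbonyl oxygen on the side of its bond to C2 away from the double bond C2-N9. Path 1 shows C2-C4 at 2.32 Å and N6-C5 at 2.18 Å at the transition state of path 1. Path 2 shows C2-C5 at 2.30 Å and N6-C4 at 2.19 Å at the transition state of path 2.

To say how far these bonds have come, a word on terms: by bond order is meant the Wiberg bond order in the IAO basis, by charge the IAO charge, at B3LYP-D3(BJ)/def2-SVP. At the transition state of path 1, N6-C5 and C2-C4 are about equally far along. At the transition state of path 2, C2-C5 and N6-C4 are about equally far along. For the place on the path, the transition state is early in both paths.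

The alkyne carbons can be set side by side. Path 1 has -0.07 e on C4 at the transition state of path 1 and -0.07 e on C5. Path 2 has -0.09 e on C5 at the transition state of path 2 and -0.07 e on C4. At the diazo end, the two paths are about the same in the charge on C2 and the charge on N6, all at the transition state.

For the two ring products, the calculation finds that the reaction energy in electronic energy between the separate, relaxed molecules of the two sides at ωB97M-V/def2-TZVP//B3LYP-D3(BJ)/def2-SVP in the gas phase on path 1, -50.9 kcal/mol, is lower than that on path 2, -49.5 kcal/mol. Computed a second way, the barrier in electronic energy above the separated molecules at B3LYP-D3(BJ)/def2-SVP in the gas phase on path 2, 14.4 kcal/mol, and that on path 1, 13.9 kcal/mol, are about the same.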